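`C[B:5](C)[CH2:9][C:2](c1cc(F)cc(F)c1)=[O:6]`

Start with the drawing. B5 carries two methyl groups and is bonded to the methylene carbon C9. C9 sits on the carbonyl carbon C2, which also holds O6 and a phenyl ring with two fluorines. So only C9 and C2 lie between B5 and O6.

The step on the page is `C[B:5](C)[CH2:9][C:2](c1cc(F)cc(F)c1)=[O:6]>>C[B:5](C)[O:6][C:2](c1cc(F)cc(F)c1)=[CH2:9]`.

The step drawn here, read from left to right, is a 1,3-shift of boron from carbon to oxygen in an alpha-boryl ketone.

Comparing the two sides, B5-O6 forms and B5-C9 breaks. C9-C2 rises to a double bond, and C2-O6 drops to a single bond.

The forecaster reasoned that the three-coordinate boron would offer an empty orbital to a lone pair on O6. It pictured O6 bonding to B5 as B5-C9 loosened and the electrons of that bond moved into C9-C2. The forecaster reasoned that O6 would bond to B5 first and that B5-C9 would let go afterward. The forecaster expected a strong driving force from a boron-oxygen bond stronger than the boron-carbon bond. It also expected the two fluorines to lower the barrier a little. With a clearly downhill step, the transition state should look like the reactant and come early. The forecaster pictured one transition state and no intermediate, and it expected a single continuous stage.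

Now the calculation, and first its terms. Barriers are counted from the minimum at the reactant end of the path; unless something else is named they are given in electronic energy, in the gas phase, at B3LYP-D3(BJ)/def2-SVP. The bond orders are of Wiberg's kind, in the IAO basis and the charges are IAO charges.

Watch B5-O6 and B5-C9 on the way up. 25% into the stretch of the path in which the bonds change, the electronic energy at B3LYP-D3(BJ)/def2-SVP in the gas phase stands at 5.9 kcal/mol above the minimum at the reactant end of the path; B5-O6 is 1.87 Å long (bond order 0.41), B5-C9 is 1.66 Å long (0.85).

Where does the transition state lie? The transition state comes at 41% of the stretch of the path in which the bonds change. The blind forecast that the transition state would be early does not hold: the two forming and breaking bonds have made 50% of their change in bond order at the transition state, on average: by that measure (under 40% early, over 60% late) it is central; where it lies on the way, in per cent of the stretch, is another measure.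

And how do B5-O6 and B5-C9 compare at the transition state? At the transition state, B5-O6 is further along than B5-C9. B5-O6 is half changed at 36% of the stretch of the path in which the bonds change, and B5-C9 is half changed at 44% of that stretch. The blind forecast that B5-O6 would change before B5-C9 along the path has the numbers leaning its way: they put B5-O6 ahead, though not by enough on every measure for a firm call.

Next, the shape of the path: the forecast that the path would run in one stage holds: the path runs in one stage.

How high is the barrier? The calculation gives a 7.5 kcal/mol barrier in electronic energy above the minimum at the reactant end of the path at ωB97M-V/def2-TZVP//B3LYP-D3(BJ)/def2-SVP in the gas phase. Next to it stands an 8.6 kcal/mol barrier in electronic energy above the minimum at the reactant end of the path at B3LYP-D3(BJ)/def2-SVP in the gas phase. The blind forecast of 12.0 kcal/mol for the barrier in electronic energy above the minimum at the reactant end of the path at B3LYP-D3(BJ)/def2-SVP in the gas phase came out 3.4 kcal/mol too high.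

Back to B5-O6 and B5-C9, at the last point of the stretch. 100% into the stretch of the path in which the bonds change, the electronic energy at B3LYP-D3(BJ)/def2-SVP in the gas phase stands at 11.1 kcal/mol below the minimum at the reactant end of the path; B5-O6 is 1.40 Å long (bond order 1.07), B5-C9 is 2.84 Å long (0.03). The point at 100% of that stretch is not the path's end: its energy stands 7.6 kcal/mol above the minimum at the product end of the path. The step as a whole comes out at a reaction energy of -18.7 kcal/mol in electronic energy between the minima at the two ends of the path at B3LYP-D3(BJ)/def2-SVP in the gas phase.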